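`[CH:5]#[N+:1][S-:9].COC(=O)[C:8]#[C:3]C(C)(C)C`

C5-C8 and S9-C3 are the bonds that have to be made in `[CH:5]#[N+:1][S-:9].COC(=O)[C:8]#[C:3]C(C)(C)C>>COC(=O)[c:8]1[cH:5][n:1][s:9][c:3]1C(C)(C)C`, and none has to be broken outright. C5-N1 and C8-C3 are triple bonds as drawn on the left of the arrow, and neither remains a triple bond on the right.

What does each reactant bring to these bonds? The nitrile sulfide is a chain of three atoms, C5, N1 and S9, with one hydrogen on C5, a formal plus charge on N1 and a formal minus charge on S9. The alkyne has two different groups on its triple bond: C8 bears the methyl ester group and C3 bears the tert-butyl group.

Which end meets which? The two ends of the chain are C5 and S9, and each of them takes a carbon of the alkyne. C5 joins C8, the carbon with the ester group. S9 joins C3, the carbon with the tert-butyl group.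

What comes out? The product is an isothiazole, a five-membered ring with the nitrogen and the sulfur as neighbours. Read round the ring, its atoms are C8, C5, N1, S9 and C3. Every atom of both reactants appears in the product, and nothing leaves. C5 keeps its hydrogen, and the formal charges on N1 and S9 are gone, with every atom of the product drawn neutral. The ester group and the tert-butyl group are drawn alike on both sides of the arrow, and they end up on neighbouring ring carbons.

How high is the barrier to this step?

Each number in a solvent rests on single points at the gas-phase geometries, in electronic energy at B3LYP-D3(BJ)/def2-SVP, and is set against the gas phase; the barrier is counted from the complex of the two partners; up to 0.5 kcal/mol counts as about the same. The calculation gives the step a barrier of 14.3 kcal/mol in the gas phase.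

With the conductor-like model, acetonitrile raises the barrier by 0.5 kcal/mol; toluene raises it by 0.2 kcal/mol: both count as about the same as in the gas phase. With SMD, acetonitrile raises the barrier by 0.3 kcal/mol; toluene raises it by 0.6 kcal/mol: the first counts as about the same as in the gas phase. Which of the two continuum models is used, the conductor-like one or SMD, moves the barrier by no more than 0.5 kcal/mol for either solvent.

By charge is meant the IAO charge. The labelled atoms are C5, N1 and S9 of the nitrile sulfide and C8 and C3 of the alkyne; at them C5-C8 and S9-C3 form, and C5-N1 and C8-C3 cease to be triple bonds.

Signs aside, the labelled atoms bear about as much charge at the transition state as at the reactant end of the path. Take 100 steps computed alike whose labelled atoms bear about as much charge, signs aside, at the transition state: acetonitrile in the conductor-like model lowers the barrier in 48 of them, leaves it about the same in 35 and raises it in 17; this step is among the 35 with about the same barrier; in SMD acetonitrile leaves this step's barrier about the same.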